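`CC(C)O[C@H:3]1[CH:2]=[CH:5][S:4]1>>CC(C)O/[CH:3]=[CH:2]/[CH:5]=[S:4]`

`Brc1ccc([C@@H:3]2[CH:2]=[CH:5][S:4]2)cc1>>Brc1ccc(/[CH:3]=[CH:2]/[CH:5]=[S:4])cc1`

Read from left to right, both reactions drawn here are of one class: each is a four-electron ring opening of a 2H-thiete.

Same in both: a four-membered ring of C3, C2, C5 and S4, with a double bond between C2 and C5 and with S4 bridging C5 and C3. C3 is the one saturated ring carbon, and it carries a hydrogen and the group that gets swapped. Both reactions do the same thing to this ring. S4-C3 breaks, and no bond is drawn as forming between atoms that were apart, so the ring opens to a chain. C2-C3 rises to a double bond, S4-C5 rises to a double bond, and C5-C2 drops to a single bond.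

Now the one change. In the isopropoxy member, the group on C3 is isopropoxy, attached through its oxygen. In the 4-bromophenyl member, it is a 4-bromophenyl group, attached through a ring carbon, with the bromine para to that carbon. Either way the group sits directly on C3, an atom that loses its bond to S4. Each product is an open-chain thioaldehyde with C5 as the thioaldehyde carbon, and the group stays on C3, at the other end of the four-atom chain from S4.

Both kinds of energy are computed on one set of geometries, optimised at B3LYP-D3(BJ)/def2-SVP, with the harmonic frequencies from there; which barrier is the lower is said only for gaps over 1.0 kcal/mol; every barrier below is computed at B3LYP-D3(BJ)/def2-SVP in the gas phase; the zero of both barriers is the reactant at its lowest located minimum; zero-point-corrected means that the zero-point energy of the harmonic vibrations is added to the electronic energy.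

The isopropoxy member's barrier stands at 6.6 kcal/mol and the 4-bromophenyl member's at 14.5 kcal/mol in electronic energy; the gap is 7.9 kcal/mol, and the lower barrier is the isopropoxy member's.

In the zero-point-corrected energy the calculation gives 5.9 kcal/mol for the isopropoxy member and 13.7 kcal/mol for the 4-bromophenyl member; the isopropoxy member's is the lower by 7.8 kcal/mol.

Going from electronic energy to the zero-point-corrected energy, the barrier of the isopropoxy member moves by -0.7 kcal/mol, that of the 4-bromophenyl member by -0.8 kcal/mol; with its sign, as the 4-bromophenyl member's barrier less the isopropoxy member's, the gap reads +7.9 kcal/mol and then +7.8 kcal/mol: a move of 0.1 kcal/mol.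

With 54 pairs of 45 reactions of this class counted, a single barrier moves by a median of 0.9 kcal/mol, the gap of a pair by a median of 0.1 kcal/mol, signs left aside; eight of ten gaps stay within 0.4 kcal/mol; of the 37 pairs whose gap is called in electronic energy, the order in the zero-point-corrected energy is the same in 37, the reverse in none and too close to call in none; the count takes in this pair too.

As for a further pair of this class, the gap in electronic energy stands for the gap in the zero-point-corrected energy, give or take 0.4 kcal/mol in eight cases of ten; against a gap's 0.1 kcal/mol, a barrier's own median move is 0.9 kcal/mol: twice as much or more; the 0.4 kcal/mol comes from the spread of the gaps' moves and says nothing of the error of the harmonic treatment.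

Worked on this pair: a move of 0.1 kcal/mol, within the allowance of 0.4 kcal/mol; and the order stands: the lower barrier is the isopropoxy member's in electronic energy and in the zero-point-corrected energy.

How often such an estimate holds was counted on some computed cases of the class; for further cases it may hold less often.

Outside that comparison, on the same geometries, the more reliable ωB97M-V/def2-TZVP gives electronic barriers of 11.9 kcal/mol for the isopropoxy member and 22.3 kcal/mol for the 4-bromophenyl member.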